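A methoxy group, a pyridine ring and a carbonyl oxygen sit on a four-membered carbon ring in the reactant. The step as drawn is `CO[C@H:7]1[CH:2]=[C:6](c2cccnc2)[C:3]1=O>>CO/[CH:7]=[CH:2]\[C:6](c1cccnc1)=[C:3]=O`. C7 carries the methoxy group and one hydrogen, and it is bonded to C2 and to the carbonyl carbon C3. C6 carries the pyridine ring and stands between C3 and C2, and C2, which bears one hydrogen, is joined to C6 by the double bond of the ring. The bond that is lost joins the carbon bearing the methoxy group to the carbonyl carbon: C3-C7 breaks. C3-C6 rises to a double bond, C2-C7 rises to a double bond, and C6-C2 drops to a single bond. On the right-hand side the ring is gone, the methoxy group stands at the end of an open chain, and C3 is doubly bonded to both C6 and its oxygen. The step drawn here, read from left to right, is an electrocyclic ring opening of a cyclobutenone to a vinylketene.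

The saddle point of this step and the minima on both sides were optimised at B3LYP-D3(BJ)/def2-SVP, and every other level here is a single point on those geometries. Two questions stay open. How high does the barrier stand at each level, and how far apart do the numbers lie? What does the energy of the step itself come to at each level? The level is B3LYP-D3(BJ)/def2-SVP in the gas phase and the energies are given in electronic energy, unless something else is named; a barrier is counted from the reactant at its lowest located minimum. For the geometry's own level, the calculation finds a barrier in electronic energy above the reactant at its lowest located minimum at B3LYP-D3(BJ)/def2-SVP in the gas phase that comes to 32.2 kcal/mol. The first single point yields a barrier in electronic energy above the reactant at its lowest located minimum at B3LYP-D3(BJ)/def2-TZVP//B3LYP-D3(BJ)/def2-SVP in the gas phase that comes to 31.5 kcal/mol. The second single point yields a barrier in electronic energy above the reactant at its lowest located minimum at B3LYP/6-31G(d)//B3LYP-D3(BJ)/def2-SVP in the gas phase that comes to 34.3 kcal/mol.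

Now the energy of the step from left to right. The geometry's own level places it at a reaction energy in electronic energy between the separate, relaxed molecules of the two sides at B3LYP-D3(BJ)/def2-SVP in the gas phase that comes to -4.5 kcal/mol. The first single point returns a reaction energy in electronic energy between the separate, relaxed molecules of the two sides at B3LYP-D3(BJ)/def2-TZVP//B3LYP-D3(BJ)/def2-SVP in the gas phase that comes to -5.7 kcal/mol. The second single point returns a reaction energy in electronic energy between the separate, relaxed molecules of the two sides at B3LYP/6-31G(d)//B3LYP-D3(BJ)/def2-SVP in the gas phase that comes to -1.5 kcal/mol.

What remains is the difference in the barrier, level against level, taken in the same order. In electronic energy in the gas phase, the change from B3LYP-D3(BJ)/def2-SVP to B3LYP-D3(BJ)/def2-TZVP//B3LYP-D3(BJ)/def2-SVP moves the barrier, counted from the reactant at its lowest located minimum, by 0.7 kcal/mol, which counts as about the same. In electronic energy in the gas phase, the change from B3LYP-D3(BJ)/def2-SVP to B3LYP/6-31G(d)//B3LYP-D3(BJ)/def2-SVP raises the barrier, counted from the reactant at its lowest located minimum, by 2.0 kcal/mol.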